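Given `O/[N:5]=[CH:8]\O.C[CH:9]=O>>C[C:9](=O)[N:5](O)[CH2:8]O`, what barrier belongs to making C8-H9 and N5-C9 and breaking C9-H9, and what does the calculation allow for a next step of its class?

What changes in this step is this: a carbon-hydrogen bond forms, a carbon-nitrogen bond forms, a carbon-hydrogen bond breaks and a carbon-nitrogen double bond becomes a single bond; the class of this step holds steps that start from two molecules, taken from a public data set and computed anew, that share one pattern of such changes with it. Of a structure only the changing bonds, and which of them have an atom in common, decide on membership; 9 non-hydrogen atoms is the largest member's size.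

One molecule, `O/[CH:8]=[N:5]\O`, is a small open chain built on the double bond between C8 and N5. C8 carries a hydroxyl group and one hydrogen, and N5 carries a hydroxyl group. The other molecule, `C[CH:9]=O`, is acetaldehyde, whose carbonyl carbon C9 carries a methyl group, the carbonyl oxygen and the hydrogen H9. H9 is the atom that changes partners: C9-H9 breaks and C8-H9 forms. N5 becomes a neighbour of C9 through the new bond N5-C9, and C8-N5 drops to a single bond. At the saddle point the reacting atoms C8, N5, C9 and H9 form a ring of four atoms. In the product, `C[C:9](=O)[N:5](O)[CH2:8]O`, C9 is an amide carbonyl carbon bearing the methyl group and N5; N5 now bears C9, C8 and its hydroxyl group; and C8 bears its hydroxyl group and two hydrogens.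

Counted from the separated molecules: electronic energies, gas phase, geometries from B3LYP-D3(BJ)/def2-SVP throughout. The barrier of this step: 55.4 kcal/mol at B3LYP-D3(BJ)/def2-SVP; 59.0 kcal/mol at ωB97M-V/def2-TZVP; the move, +3.6 kcal/mol. In its class, 32 steps computed alike, the same change comes to +4.4 kcal/mol in the median and to between +3.1 kcal/mol and +6.6 kcal/mol in eight of ten: this step lies inside that span. The barrier at ωB97M-V/def2-TZVP of a next step computed alike is estimated by its barrier at B3LYP-D3(BJ)/def2-SVP with the class's median added, give or take 2.2 kcal/mol: it held in eight of ten or more of these steps. This step's own barriers, 55.4 kcal/mol at B3LYP-D3(BJ)/def2-SVP and 59.0 kcal/mol at ωB97M-V/def2-TZVP, differ by 3.6 kcal/mol; with the median added the sum reads 59.8 kcal/mol and misses by 0.8 kcal/mol: within the allowance. This step is itself among the 32 steps counted.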